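Notes to self on the ring ketone `C[C:3]1=[CH:7][CH2:5][C:9](=[O:6])[C@@H:2]1C`. The ring has five atoms. C9 carries the carbonyl oxygen O6, and its two ring neighbours are C2, which bears a methyl group and a hydrogen, and the methylene carbon C5. C5 is joined to C7, and C7 is double-bonded to C3, which holds the second methyl group and is also bonded to C2.

The step drawn here, read from left to right, is a cheletropic loss of carbon monoxide from a cyclic ketone to a diene.

Reading the two sides of the arrow: C5-C9 breaks and C2-C9 breaks, and the carbon C9 leaves with O6 as `[C-]#[O+]`. In the diene `[CH2:5]=[CH:7]/[C:3](C)=[CH:2]\C`, C5-C7 rises to a double bond, C3-C2 rises to a double bond and C7-C3 drops to a single bond, while in the carbon monoxide C9-O6 rises to a triple bond.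

How high is the barrier of this step? And how much of that answer depends on the kind of energy, and on where the count starts?

What follows is electronic energy at ωB97M-V/def2-TZVP on geometries from B3LYP-D3(BJ)/def2-SVP in the gas phase wherever nothing else is named, with each barrier counted from the reactant at its lowest located minimum. The step has a barrier in electronic energy above the reactant at its lowest located minimum at ωB97M-V/def2-TZVP//B3LYP-D3(BJ)/def2-SVP in the gas phase that comes to 60.8 kcal/mol.

Now through the kinds of energy, one at a time. Zero-point energy is the vibrational energy a molecule keeps even in its lowest vibrational state. With that term the saddle point stands at a barrier in electronic energy with zero-point energy above the reactant at its lowest located minimum at ωB97M-V/def2-TZVP//B3LYP-D3(BJ)/def2-SVP in the gas phase that comes to 58.0 kcal/mol. As a shift, going from electronic energy to electronic energy with zero-point energy at B3LYP-D3(BJ)/def2-SVP in the gas phase lowers the barrier, counted from the reactant at its lowest located minimum, by 2.8 kcal/mol.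

Enthalpy is the next stop, with a barrier in enthalpy above the reactant at its lowest located minimum at ωB97M-V/def2-TZVP//B3LYP-D3(BJ)/def2-SVP in the gas phase that comes to 58.6 kcal/mol.

Free energy comes next, and here the step shows a barrier in free energy (harmonic, 1 atm) above the reactant at its lowest located minimum at ωB97M-V/def2-TZVP//B3LYP-D3(BJ)/def2-SVP in the gas phase that comes to 57.2 kcal/mol. As a shift, going from electronic energy to free energy (harmonic, 1 atm) at B3LYP-D3(BJ)/def2-SVP in the gas phase lowers the barrier, counted from the reactant at its lowest located minimum, by 3.6 kcal/mol.

Then the handling of the low modes, which brings a barrier in free energy (low modes after Grimme, 1 atm) above the reactant at its lowest located minimum at ωB97M-V/def2-TZVP//B3LYP-D3(BJ)/def2-SVP in the gas phase that comes to 57.2 kcal/mol. The matching shift: going from electronic energy to free energy (low modes after Grimme, 1 atm) at B3LYP-D3(BJ)/def2-SVP in the gas phase lowers the barrier, counted from the reactant at its lowest located minimum, by 3.5 kcal/mol.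

Then the standard state. On the harmonic treatment the calculation has a barrier in free energy (harmonic, 1 M) above the reactant at its lowest located minimum at ωB97M-V/def2-TZVP//B3LYP-D3(BJ)/def2-SVP in the gas phase that comes to 57.2 kcal/mol. With the low-mode treatment kept, the figure is a barrier in free energy (low modes after Grimme, 1 M) above the reactant at its lowest located minimum at ωB97M-V/def2-TZVP//B3LYP-D3(BJ)/def2-SVP in the gas phase that comes to 57.2 kcal/mol.

Last question: where does the count start? Each figure so far uses the zero named at the outset. The path also has a minimum of its own at the reactant end, and counting from that point the computed result is a barrier in electronic energy above the minimum at the reactant end of the path at ωB97M-V/def2-TZVP//B3LYP-D3(BJ)/def2-SVP in the gas phase that comes to 60.8 kcal/mol.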